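`[CH:4]#[N+:6][CH2-:5].C[C:9](C)=[CH2:8]`

Two bonds have to be made, C4-C8 and C5-C9, in the reaction as drawn: `[CH:4]#[N+:6][CH2-:5].C[C:9](C)=[CH2:8]>>C[C:9]1(C)[CH2:5][N:6]=[CH:4][CH2:8]1`. As drawn, from left to right, this step is a 1,3-dipolar cycloaddition of a nitrile ylide to an alkene. On the drawn structures, nothing has to break outright. C8-C9 drops to a single bond and stays in the molecule as a ring bond. As a bench chemist I start by finding the ends that have to meet. The nitrile ylide `[CH:4]#[N+:6][CH2-:5]` is a chain of three heavy atoms: C4, N6 and C5. C4 carries one hydrogen and is joined to N6 by a triple bond. N6 is the middle atom of the chain, carries a formal positive charge and has no hydrogen on it. C5 is a methylene end, carries the formal negative charge and is joined to N6 by a single bond as drawn. The alkene `C[C:9](C)=[CH2:8]` has four carbons. C8 is its methylene end, and C9 is the other alkene carbon, with two methyl groups on it and no hydrogen. The pairing is set by the labels: C4 goes to C8, and C5 goes to C9. The two methyl groups on C9 are the only carbon groups on any of the four atoms that take up a new bond. What is new in the product `C[C:9]1(C)[CH2:5][N:6]=[CH:4][CH2:8]1` is a five-membered ring, closed by C4-C8 and C5-C9. C9 now bears four carbon neighbours, C4 keeps its hydrogen and is double-bonded to N6, and no formal charge is left. Counted from the separated molecules: electronic energies, gas phase, geometries from B3LYP-D3(BJ)/def2-SVP throughout. From B3LYP-D3(BJ)/def2-SVP to ωB97M-V/def2-TZVP this step's barrier goes from 8.6 kcal/mol to 11.5 kcal/mol: by +2.9 kcal/mol. Eight of ten of the 104 steps of its class computed alike show a move between +2.2 kcal/mol and +3.2 kcal/mol, with a median of +2.7 kcal/mol: this step lies inside that span. The barrier at B3LYP-D3(BJ)/def2-SVP with the class's median added came within 0.5 kcal/mol of the barrier at ωB97M-V/def2-TZVP in eight of ten or more of these steps: allow for as much on a next step of the class. For this step too the sum came within the allowance: 11.3 kcal/mol, 0.2 kcal/mol from its barrier at ωB97M-V/def2-TZVP; taken as it is, the barrier at B3LYP-D3(BJ)/def2-SVP misses that at ωB97M-V/def2-TZVP by 2.9 kcal/mol; this step is one of the 104 steps counted.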